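I start with what the forecaster could see. It had the drawn structures, the list of bonds that change, the method and the medium. It had no energy, no length and no bond order from any calculation. I put myself in the same seat and read the reactant, `C=[C:2](C)[O:7][NH:8][NH2:1]`.

C2 is the inner carbon of an alkene. It carries a methyl group and O7. O7 is bonded to N8, and N8 is bonded to the terminal amino nitrogen N1. So the chain runs C2, O7, N8, N1. The products are `C=[C:2](C)[NH2:1]` and `[O:7]=[NH:8]`. I compare the two sides. N1 ends up on C2, so C2-N1 forms. O7 leaves C2, so C2-O7 breaks. N1 leaves N8, so N8-N1 breaks. O7 and N8 stay joined, and N8-O7 rises to a double bond. The amino group moves from nitrogen to carbon and a small fragment with two heavy atoms departs. The reacting atoms close into a ring of four atoms at the transition state. That much is plain from the drawing.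

Now the forecaster's reasoning on the climb. The forecaster reasoned that a shift through so small a ring would be geometrically and orbitally awkward, and that this should cost energy. It thought that several features would soften the cost. The bond between the two nitrogens was thought to be weak and easy to stretch. The forecaster argued that the departing pair would profit from its new double bond. It reasoned that the alkene and the methyl group could steady positive charge on C2 as the oxygen left, but it was mistaken about the alkene: C2 is vinylic, so its own π bond could not delocalise that charge. The forecaster judged the lone pair on N1 to be a competent nucleophile toward that carbon. Weighing these against the cost of the ring, the forecaster expected a climb that would rule out a room-temperature process yet would stay under a plain bond dissociation.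

Then the geometry. The forecaster pictured both changes at C2 as comparably progressed at the saddle point. The new bond to N1 should be longer than a normal single bond of its kind, and the bond to O7 should be stretched beyond its resting length. From that balance the forecaster concluded that the transition state would be central.

I commit to that picture and turn to the calculated structure. I take the bonds one at a time, beginning with the new one. At the product end I find C2-N1 at 1.40 Å at the product end of the path. The optimised saddle point has C2-N1 at 1.77 Å at the transition state. The forecast of 1.95 Å for C2-N1 is 0.18 Å longer than the calculated value.

Next the bond to oxygen. It starts as C2-O7 at 1.36 Å at the reactant end of the path, and the saddle point shows C2-O7 at 1.87 Å at the transition state. For this distance, the forecast of 1.85 Å for C2-O7 is 0.02 Å shorter than the calculated value and counts as a hit.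

The third bond is the one between the nitrogens. The path begins with N8-N1 at 1.37 Å at the reactant end of the path and reaches N8-N1 at 1.44 Å at the transition state.

Lengths are one measure. I want a second one, and I need a convention for it: the bond orders are of Wiberg's kind, in the IAO basis and the charges are IAO charges, at B3LYP-D3(BJ)/def2-SVP. On that scale C2-N1 stands at 52% of its change in bond order at the transition state, and C2-O7 stands at 56% of its change in bond order. For the hydrazine link, N8-N1 stands at 10% of its change in bond order. As for the sequence, along the path N8-N1 lags behind C2-O7. I also check the whole set: on average the three forming and breaking bonds stand at 40% of their change in bond order at the transition state. Where does that put the saddle point on the path? The blind forecast that the transition state would be central does not hold: the saddle point is early.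

How does the charge sit while this happens? On the oxygen I read a charge of -0.26 e on O7 at the reactant end of the path and a charge of -0.49 e on O7 at the transition state. On the migrating nitrogen I read a charge of -0.43 e on N1 at the reactant end of the path and a charge of -0.21 e on N1 at the transition state.

Only the energies are left. One convention before them: unless something else is named, an energy here is an electronic energy at ωB97M-V/def2-TZVP on geometries from B3LYP-D3(BJ)/def2-SVP in the gas phase, and a barrier is counted from the minimum at the reactant end of the path. Between the two ends, the computed path has a 3.3 kcal/mol reaction energy in electronic energy between the minima at the two ends of the path at ωB97M-V/def2-TZVP//B3LYP-D3(BJ)/def2-SVP in the gas phase. The climb to the four-membered saddle point comes out as a barrier of 62.0 kcal/mol in electronic energy above the minimum at the reactant end of the path at ωB97M-V/def2-TZVP//B3LYP-D3(BJ)/def2-SVP in the gas phase. On the height, the blind forecast of 38.0 kcal/mol for the barrier in electronic energy above the minimum at the reactant end of the path at ωB97M-V/def2-TZVP//B3LYP-D3(BJ)/def2-SVP in the gas phase lies 24.0 kcal/mol under the calculated value.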